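The cyanomethyl member: `CC(=O)[C:7](C)=[N+:1]=[N-:9].N#CC[C:6]#[CH:8]>>CC(=O)[C@@:7]1(C)[N:1]=[N:9][CH:8]=[C:6]1CC#N`

The difluoromethyl member: `CC(=O)[C:7](C)=[N+:1]=[N-:9].FC(F)[C:6]#[CH:8]>>CC(=O)[C@:7]1(C)[N:1]=[N:9][CH:8]=[C:6]1C(F)F`

Taken from left to right as drawn, the one reaction is a 1,3-dipolar cycloaddition of a diazo compound to an alkyne and so is the other.

The cyanomethyl member and the difluoromethyl member start from one and the same diazo compound, `CC(=O)[C:7](C)=[N+:1]=[N-:9]`. In it, C7 carries a methyl group and an acetyl group and is joined to N1, and the chain ends at N9, with a formal positive charge on N1 and a formal negative charge on N9. Its partner on the left-hand side is a terminal alkyne, `[CH:8]#[C:6]CC#N` in the cyanomethyl member and `[CH:8]#[C:6]C(F)F` in the difluoromethyl member, with a triple bond C6-C8 and a hydrogen on C8. The right-hand side of each reaction is a single molecule with a five-membered ring of C7, N1, N9, C8 and C6. For both reactions, the new bonds are C7-C6 and N9-C8. C7-N1 drops to a single bond, C6-C8 is a double bond on the right-hand side, and the formal charges on N1 and N9 are gone. The one group that is changed is the cyanomethyl group of the one member, which is the difluoromethyl group in the other. On each side it sits directly on C6, an atom whose bonds change: an alkyne carbon on the left-hand side and a ring carbon bonded to C7 and C8 on the right-hand side.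

The four reaction energies are computed at B3LYP-D3(BJ)/def2-SVP for the gas phase; reactants and products keep the structures optimised at B3LYP-D3(BJ)/def2-SVP, where their harmonic frequencies are computed as well; lower means further towards the negative; at 1.0 kcal/mol or less apart, two reaction energies are too close to call; both reaction energies are defined alike: the difference between the separate, relaxed molecules of the two sides, with the left-hand side subtracted; a molecule's zero-point-corrected energy takes in, beside the electronic energy, the energy that its harmonic vibrations keep at absolute zero.

In electronic energy the reaction energy of the cyanomethyl member is -49.7 kcal/mol and that of the difluoromethyl member -51.5 kcal/mol; the difluoromethyl member's reaction energy is the lower of the two, by 1.8 kcal/mol.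

The cyanomethyl member's reaction energy in the zero-point-corrected energy amounts to -45.2 kcal/mol, the difluoromethyl member's to -47.0 kcal/mol; the difluoromethyl member's reaction energy is the lower of the two, by 1.8 kcal/mol.

The difluoromethyl member's reaction energy less the cyanomethyl member's equals the energy of an exchange on paper, in which the difluoromethyl member's reaction runs forwards and the cyanomethyl member's backwards.

The cyanomethyl member's reaction energy shifts by +4.5 kcal/mol between electronic energy and the zero-point-corrected energy; the difluoromethyl member's shifts by +4.5 kcal/mol: the difference stays at -1.8 kcal/mol, the same to the tenth.

Within the class (329 counted pairs from 315 reactions), one reaction energy shifts by 4.7 kcal/mol and a pair's difference by 0.2 kcal/mol (median sizes); in eight pairs out of ten the difference changes by 0.5 kcal/mol at most; a lower member can be named in electronic energy in 261 pairs: in the zero-point-corrected energy the same member is lower in 257, the other in none, and the call is too close in 4; that count includes this pair.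

If the pair is a new one of this class, carry the difference in electronic energy over unchanged; eight times out of ten the difference in the zero-point-corrected energy lies within 0.5 kcal/mol of that; of the 261 ranked pairs the ranking survives in 257; for a single reaction energy the median shift is 4.7 kcal/mol, two times the difference's 0.2 kcal/mol or more; what is measured is the change of the kind of energy, not the error of the harmonic treatment.

In this pair the difference is the same to the tenth at both settings, within the rule's 0.5 kcal/mol; the difluoromethyl member stays the lower member, in electronic energy and in the zero-point-corrected energy.

How often such an estimate holds was counted on some computed cases of the class; for further cases it may hold less often.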